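`c1cc([C:9](c2ccncc2)=[O+:8][O-:5])ccn1.C[OH:2]>>C[O:2][C:9](c1ccncc1)(c1ccncc1)[O:8][OH:5]`

`C1COC([C:9](C2OCCO2)=[O+:8][O-:5])O1.C[OH:2]>>C[O:2][C:9](C1OCCO1)(C1OCCO1)[O:8][OH:5]`

The pair shown is made of two reactions of a single class: from left to right as drawn, an addition of the O-H bond of a single water or alcohol molecule across a carbonyl oxide, computed in the gas phase each time.

Both reactions start from the same alcohol, methanol, in which O2 carries the methyl group and H2, and both use the same three-atom chain in the second molecule: C9 is doubly bonded to O8, O8 carries a formal positive charge, and the terminal O5 carries a formal negative charge. The left-hand side of each reaction holds two separate molecules; the right-hand side holds one. In that product, C9 has four neighbours, among them O2 with its methyl group and O8, and the chain ends in O5 with the former H2 on it. The new bonds are C9-O2 and O5-H2; O2-H2 is gone, C9-O8 drops to a single bond, and the two formal charges are absent. In the 4-pyridyl member, C9 bears two 4-pyridyl groups, each a six-membered ring with one nitrogen, bound through the ring carbon three bonds from that nitrogen. In the 1,3-dioxolan-2-yl member, C9 bears two 1,3-dioxolan-2-yl groups, each a five-membered ring with two oxygens, bound through the ring carbon between those oxygens. This group is the one change from member to member. On both sides of each reaction it stands on C9, directly on an atom whose bonds change, and its remaining ring atoms lie further off.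

Reactants and products keep the structures optimised at B3LYP-D3(BJ)/def2-SVP, at whichever level their energy is computed; two reaction energies within 1.0 kcal/mol of each other are too close to call; otherwise the more negative one is named as the lower; either member's reaction energy is a difference between the separate, relaxed molecules of the two sides: right-hand side less left-hand side; only the level changes; the reaction energies stay electronic and in the gas phase.

At B3LYP-D3(BJ)/def2-SVP the reaction energy of the 4-pyridyl member is -43.9 kcal/mol and that of the 1,3-dioxolan-2-yl member -56.3 kcal/mol; the two differ by 12.4 kcal/mol, with the 1,3-dioxolan-2-yl member the lower.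

For the reaction energy at ωB97M-V/def2-TZVP the calculation returns -48.3 kcal/mol for the 4-pyridyl member and -54.3 kcal/mol for the 1,3-dioxolan-2-yl member; the 1,3-dioxolan-2-yl member's reaction energy is the lower of the two, by 6.0 kcal/mol.

On paper, the 1,3-dioxolan-2-yl member's reaction forwards and the 4-pyridyl member's backwards add up to an exchange, whose energy is the 1,3-dioxolan-2-yl member's reaction energy less the 4-pyridyl member's.

The 4-pyridyl member's reaction energy shifts by -4.4 kcal/mol between B3LYP-D3(BJ)/def2-SVP and ωB97M-V/def2-TZVP; the 1,3-dioxolan-2-yl member's shifts by +2.0 kcal/mol; the difference was -12.4 kcal/mol and becomes -6.0 kcal/mol: a change of 6.4 kcal/mol.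

From 95 reactions of this class 132 pairs were formed and counted: a pair's difference changes by a median of 1.2 kcal/mol, against 1.4 kcal/mol for a reaction energy alone, both as sizes; in eight pairs out of ten the change is 1.9 kcal/mol or less; for the 87 pairs that can be ranked at B3LYP-D3(BJ)/def2-SVP, the ranking at ωB97M-V/def2-TZVP is the same in 73, reversed in 1 and too close to call in 13; that count includes this pair.

If a further pair from the class is to be judged, take the difference at ωB97M-V/def2-TZVP to be its value at B3LYP-D3(BJ)/def2-SVP: within 1.9 kcal/mol of that value eight times out of ten; the lower member stays the lower in 73 of 87 pairs that can be ranked; the 1.2 kcal/mol of a difference compares with 1.4 kcal/mol for a reaction energy on its own: larger, though not double; the counts compare one setting with the other and give no verdict on either level.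

This pair's own difference changes by 6.4 kcal/mol between the two settings, outside the rule's 1.9 kcal/mol; the 1,3-dioxolan-2-yl member stays the lower member, at B3LYP-D3(BJ)/def2-SVP and at ωB97M-V/def2-TZVP.

How often such an estimate holds was counted on some computed cases of the class; for further cases it may hold less often.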